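How far have the bonds come at the saddle point of this step, `CC(=O)c1c[cH:7][cH:3][cH:1][c:10]1[O:2][CH2:5][CH:4]=[CH2:6]>>CC(=O)C1=C[CH:7]=[CH:3][C@@H:1]([CH2:6][CH:4]=[CH2:5])[C:10]1=[O:2]`?

One bond has to be made, C1-C6, and one has to be broken, O2-C5. The step drawn here, read from left to right, is a Claisen-type [3,3]-sigmatropic rearrangement of an allyl vinyl or allyl aryl ether, sulfide or amine.

Let us read the two structures slowly, atom by atom. The reactant is a benzene ring with an ether oxygen, O2, on C10. O2 links C10 to an allyl chain: C5 is the methylene bound to O2, C4 is the middle carbon with one hydrogen, and C6 is the terminal methylene, joined to C4 by a double bond. C10 has two ring neighbours. One is C1, which carries a hydrogen. The other is an unlabelled ring carbon that carries an acetyl group. From C1 the ring runs on through C3 and C7, each with a hydrogen.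

Written as a chain, the atoms run C6, C4, C5, O2, C10, C1. In the reactant the two ends of that chain, C6 and C1, are unbonded. The bond to be made joins those ends, and the bond to be broken lies in the middle of the chain.

Now go to the product. C6 is bound to C1, and C5 has lost O2. The allyl chain is attached through the carbon that was its terminal methylene, and C5 is the new terminal methylene. C5-C4 rises to a double bond and C4-C6 drops to a single bond. On the ring side, C10-O2 rises to a double bond, which makes C10 a ketone carbon, and C1-C10 drops to a single bond. C1 carries its hydrogen and the allyl chain, and it is drawn as a stereocentre. C1-C3 drops to a single bond and C3-C7 rises to a double bond. The acetyl group stays on its ring carbon, which in the product has a double bond to the next unlabelled ring carbon. The ring of six carbons is still there, though it is no longer a benzene ring: it has a ketone carbon, a saturated carbon and two carbon-carbon double bonds.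

At the saddle point the atoms C1, C10, O2, C5, C4 and C6 form a six-membered ring in a boat shape, and C1-C3 and C3-C7 lie outside that ring.

At B3LYP-D3(BJ)/def2-SVP in the gas phase: electronic energies, counted from the minimum at the reactant end of the path; a bond's progress is the share made of its change in Wiberg bond order between the path's two ends. 35.3 kcal/mol up to the saddle point, +10.8 kcal/mol from end to end of the path. The saddle point in numbers: C1-C6 2.30 Å (bond order 0.32) and O2-C5 2.22 Å (bond order 0.24). The 2,117 steps of its class, computed alike, have a median of 44% for how far the two forming and breaking bonds have come at the saddle point, and eight of ten lie between 37% and 54%; here it is 55% on the mean: this step lies at the upper edge of that span, within a point of its end. Cut in two at their median reaction energy, -16.3 kcal/mol, these steps part so: the more downhill half has its saddle points at a median of 41%, the other half at 46%: in this class the bonds have come less far at the saddle points of the more downhill steps; this step is of the less downhill half. Taken class by class, 87 classes computed alike: the classes' saddle points lie at a median of 27% in the third with the most downhill median reaction energies (-107.9 kcal/mol to -31.5 kcal/mol), 39% in the middle third, 51% in the third at the uphill end (-9.5 kcal/mol to +39.7 kcal/mol); this step's class, at -16.3 kcal/mol, belongs to the middle third; for related steps textbooks know this direction, the more downhill the earlier the saddle point, as the Hammond postulate. A next step of this step's class has 10 points to allow for around the class's median: eight of ten or more of its steps keep within that; less far the more downhill that next step is.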